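Look at the board, everyone: `C/[N+:5]([CH2-:7])=[CH:9]/[C:1](C)=[O:10].C[C:4]#[C:2]Br>>C[N:5]1[CH2:7][C:4](C)=[C:2](Br)[C@H:9]1[C:1](C)=[O:10]`. What sits on the atoms that will react? In the left-hand molecule, N5 carries a methyl group and a formal positive charge, and it stands between two carbons. C7 is a methylene end with a formal negative charge. C9 carries one hydrogen and an acetyl group, whose carbonyl carbon is C1 and whose oxygen is O10. A double bond joins N5 to C9 as drawn. And the other molecule? It is an alkyne: C4 carries a methyl group, C2 carries a bromine atom, and a triple bond joins them.

So what must happen on the way to the product, `C[C:1](=[O:10])[C@@H:9]1[C:2](Br)=[C:4](C)[CH2:7][N:5]1C`? Read its ring: N5, C7, C4, C2 and C9 make five ring atoms. Three of them come from the left-hand molecule and two from the alkyne. You see two new bonds, C9-C2 and C7-C4. Which end goes to which alkyne carbon? The drawing tells you: the methylene end C7 is bonded to the methyl-bearing C4, and the acetyl-bearing C9 is bonded to the bromine-bearing C2. That places the acetyl group and the bromine atom on neighbouring ring carbons. The N5-C9 double bond drops to a single bond, and the triple bond C2-C4 drops to a double bond, which stays in the ring with its methyl group and its bromine atom. N5 keeps its methyl group and stands in the ring as a neutral nitrogen, and the formal charges on N5 and C7 are gone. C9 keeps its hydrogen and has become a stereocentre, drawn as one configuration. Nothing is lost: the product holds every atom of both molecules.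

Now, how high is the barrier to this ring closure?

Each number in a solvent rests on single points at the gas-phase geometries, in electronic energy at B3LYP-D3(BJ)/def2-SVP, and is set against the gas phase; the barrier is counted from the complex of the two partners; up to 0.5 kcal/mol counts as about the same. For this step, the calculation gives a barrier of 12.0 kcal/mol in the gas phase. Acetonitrile lowers the barrier by 0.1 kcal/mol in the conductor-like model and lowers it by 0.7 kcal/mol in SMD: the first counts as about the same as in the gas phase. Toluene leaves the barrier unchanged to the tenth of a kcal/mol in the conductor-like model and lowers it by 0.6 kcal/mol in SMD: the first counts as about the same as in the gas phase. In the conductor-like model the barrier comes out about the same in acetonitrile and in toluene: 0.1 kcal/mol apart. Charges are IAO charges. Now the atoms by name: N5 is the nitrogen, C7 and C9 are the carbons on either side of it, C2 and C4 are the alkyne carbons, and C1 and O10 are the carbonyl pair of the acetyl group; C9-C2 and C7-C4 form, N5-C9 drops to a single bond, and C2-C4 drops to a double bond. At the transition state the labelled atoms bear about as much charge, signs aside, as at the reactant end of the path. Of every 100 steps computed alike whose labelled atoms bear about as much charge, signs aside, at the transition state, acetonitrile in the conductor-like model lowers the barrier in 54, leaves it about the same in 33 and raises it in 13: this step is one of the 33 with about the same barrier; in SMD acetonitrile lowers this step's barrier.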